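`CC(C)[C@@H:2]([CH:7]=[CH2:4])[O:9][C:3](C)=[CH2:5]>>CC(C)/[CH:2]=[CH:7]\[CH2:4][CH2:5][C:3](C)=[O:9]`

`C[Si](C)(C)[C@H:2]([CH:7]=[CH2:4])[O:9][C:3](C)=[CH2:5]>>C[Si](C)(C)/[CH:2]=[CH:7]\[CH2:4][CH2:5][C:3](C)=[O:9]`

Taken from left to right as drawn, the one reaction is a Claisen-type [3,3]-sigmatropic rearrangement of an allyl vinyl or allyl aryl ether, sulfide or amine and so is the other.

One group separates the two: the isopropyl member carries an isopropyl group on C2, and the trimethylsilyl member carries a trimethylsilyl group there, bonded to C2 through its silicon atom. On the left-hand side of each reaction stands an ether, with O9 linking C2 to C3. C2 also holds a vinyl unit, C7 double-bonded to C4, and C3 holds a methyl group and a methylene end, C5. On the right-hand side stands an open-chain ketone: C3 holds the methyl group and O9, and the chain continues through C5 and C4 to C7 and C2.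

In both reactions C5-C4 forms and O9-C2 breaks. C3-O9 rises to a double bond. C2-C7 rises to a double bond. C5-C3 drops to a single bond. C7-C4 drops to a single bond.

The changed group sits directly on C2 on both sides, and C2 is one of the atoms whose bonds change. On the left-hand side, its neighbours include C7 and the group, and O9 is bonded there too. On the right-hand side, the group is on a double-bond carbon, drawn cis to C4 across C2-C7.

The level B3LYP-D3(BJ)/def2-SVP and the gas phase are common to the four reaction energies; both reaction energies are defined alike: the difference between the reactant and the product, each at its lowest located minimum, with the left-hand side subtracted; which member has the lower, that is the more negative, reaction energy is said only for differences above 1.0 kcal/mol; the structures of reactants and products were optimised once, at B3LYP-D3(BJ)/def2-SVP, and their harmonic frequencies come from that level too; each free energy is that of ideal gases at 1 atm and 298.15 K.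

Taken in electronic energy, the reaction energy is -17.9 kcal/mol in the isopropyl member's case and -22.1 kcal/mol in the trimethylsilyl member's; the two differ by 4.2 kcal/mol, with the trimethylsilyl member the lower.

In free energy the isopropyl member shows a reaction energy of -20.5 kcal/mol, the trimethylsilyl member one of -20.7 kcal/mol; neither is named as the lower, since 0.2 kcal/mol is too close to call.

The difference, the trimethylsilyl member's reaction energy less the isopropyl member's, is itself a reaction energy: that of a formal exchange, the trimethylsilyl member's reaction run forwards and the isopropyl member's run backwards.

The shifts from electronic energy to free energy are -2.6 kcal/mol (the isopropyl member) and +1.4 kcal/mol (the trimethylsilyl member): the difference goes from -4.2 kcal/mol to -0.2 kcal/mol, a change of 4.0 kcal/mol.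

The count for this class covers 1,477 pairs built from 1,515 reactions: this change of the kind of energy shifts a reaction energy by 0.7 kcal/mol and the difference within a pair by 0.6 kcal/mol, median sizes; in eight pairs out of ten the difference changes by at most 1.2 kcal/mol; for the 1,083 pairs that can be ranked in electronic energy, the ranking in free energy is the same in 939, reversed in none and too close to call in 144; this pair was itself counted.

For one more pair from the class, no correction is applied: the difference in electronic energy is taken over in free energy, and eight times out of ten that misses by 1.2 kcal/mol or less; the lower member stays the lower in 939 of 1,083 pairs that can be ranked; single reaction energies are shifted more, but less than twice as much: 0.7 kcal/mol against 0.6 kcal/mol in the median; agreement between the two settings is counted; the accuracy of the harmonic treatment is a separate matter.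

This pair's own difference changes by 4.0 kcal/mol between the two settings, outside the rule's 1.2 kcal/mol; in electronic energy the lower reaction energy belongs to the trimethylsilyl member; in free energy the call is too close.

How often such an estimate holds was counted on some computed cases of the class; for further cases it may hold less often.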